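Two bonds have to form and two have to break in `FC(F)[CH2:7][OH:9].Clc1ccc([N:8]=[CH2:1])cc1>>FC(F)[CH:7]=[O:9].Clc1ccc([NH:8][CH3:1])cc1`: H7-C1 and H9-N8 are the new bonds, and H7-C7 and O9-H9 are the ones lost. As drawn, from left to right, this step is an uncatalysed transfer of two hydrogens from an alcohol to an imine.

Let us read the board from the left. O9 carries H9, C7 carries H7, and C7 also bears the difluoromethyl group. In the other molecule, C1 is the methylene end of the double bond to N8, and N8 carries the ring with the chlorine on it. H9 passes from O9 to N8, and H7 passes from C7 to C1. C7-O9 rises to a double bond, and C1-N8 drops to a single bond. That leaves us with two neutral molecules on each side.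

Now we want a number for the saddle point that connects the two sides. That structure and the minima on both sides were optimised at B3LYP-D3(BJ)/def2-SVP, and every other level we look at is a single point on those geometries. How high does the saddle point stand at the level of its geometry, and how high at the others? How far apart do those numbers lie from one level to the next? Here the level is B3LYP-D3(BJ)/def2-SVP in the gas phase, energies are told in electronic energy and a barrier is measured from the separated molecules, save where something else is named.

Let us take the shifts one at a time, each counted from the geometry's own level, before we write down any barrier. For the first of the three other levels, set against B3LYP-D3(BJ)/def2-SVP, B3LYP/6-31G(d)//B3LYP-D3(BJ)/def2-SVP raises the barrier, counted from the separated molecules, by 8.6 kcal/mol; both barriers are in electronic energy in the gas phase. For the second, set against B3LYP-D3(BJ)/def2-SVP, ωB97M-V/def2-TZVP//B3LYP-D3(BJ)/def2-SVP raises the barrier, counted from the separated molecules, by 12.3 kcal/mol; both barriers are in electronic energy in the gas phase. For the third, set against B3LYP-D3(BJ)/def2-SVP, ωB97X-D/def2-TZVP//B3LYP-D3(BJ)/def2-SVP raises the barrier, counted from the separated molecules, by 10.5 kcal/mol; both barriers are in electronic energy in the gas phase.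

With the shifts written up, we turn to the barriers themselves, in the same order of levels. Keeping the structures of the saddle point and of the minima on both sides as B3LYP-D3(BJ)/def2-SVP gave them, the barrier in electronic energy above the separated molecules in the gas phase is 16.0 kcal/mol at B3LYP-D3(BJ)/def2-SVP, 24.6 kcal/mol at B3LYP/6-31G(d), 28.3 kcal/mol at ωB97M-V/def2-TZVP and 26.5 kcal/mol at ωB97X-D/def2-TZVP.

One question is left on the board: where do the two sides of the step lie relative to each other? The calculation gives a -5.2 kcal/mol reaction energy between the separate, relaxed molecules of the two sides, in electronic energy at B3LYP-D3(BJ)/def2-SVP in the gas phase. Beside it we write a -4.5 kcal/mol reaction energy between the separate, relaxed molecules of the two sides, in electronic energy at B3LYP/6-31G(d)//B3LYP-D3(BJ)/def2-SVP in the gas phase. We add a -3.0 kcal/mol reaction energy between the separate, relaxed molecules of the two sides, in electronic energy at ωB97M-V/def2-TZVP//B3LYP-D3(BJ)/def2-SVP in the gas phase. And the board closes with a -4.7 kcal/mol reaction energy between the separate, relaxed molecules of the two sides, in electronic energy at ωB97X-D/def2-TZVP//B3LYP-D3(BJ)/def2-SVP in the gas phase.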